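The groups on and next to the reacting atoms can be read straight off the step as drawn: `O=[S:1]1(=O)[CH2:9][C:5](C(F)F)=[CH:7][C@H:4]1c1ccccc1>>O=[S:1]=O.FC(F)[C:5](=[CH2:9])/[CH:7]=[CH:4]\c1ccccc1`. The step drawn here, read from left to right, is a cheletropic loss of sulfur dioxide from a 3-sulfolene to a diene.

The reactant `O=[S:1]1(=O)[CH2:9][C:5](C(F)F)=[CH:7][C@H:4]1c1ccccc1` holds a five-membered ring, running S1, C9, C5, C7, C4 and back to S1. S1 bears two doubly bonded oxygens and is joined to the ring carbons C9 and C4. C9 is a methylene carbon, with two hydrogens and nothing further. C4 bears one hydrogen and a phenyl group, and it is a stereocentre. Between them lies the ring double bond C5-C7. C5 bears a difluoromethyl group, and C7 bears one hydrogen. The two carbons on sulfur therefore differ as drawn: C9 stands next to the substituted alkene carbon C5, and C4 carries the phenyl group and stands next to C7.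

Two bonds break in this step: C9-S1 breaks, and C4-S1 breaks. Both carbon-sulfur bonds of the ring are thus lost, and S1 leaves with its two oxygens as sulfur dioxide, `O=S=O`. No bond forms between atoms that were apart in the reactant. The remaining changes lie within the carbon chain C9, C5, C7, C4. C9-C5 rises to a double bond. C7-C4 rises to a double bond. C5-C7 drops to a single bond. The diene `[CH2:9]=[C:5](/[CH:7]=[CH:4]\c1ccccc1)C(F)F` is therefore open-chain, with a terminal methylene at C9 and the difluoromethyl group still on C5; C4 bears the phenyl group and one hydrogen on a double bond drawn Z, and its stereocentre is gone.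

Both barriers are electronic energies in the gas phase, counted from the reactant at its lowest located minimum, on geometries from B3LYP-D3(BJ)/def2-SVP. At M06-2X/def2-TZVP this step's barrier is 31.7 kcal/mol, at ωB97M-V/def2-TZVP 34.4 kcal/mol: a move by +2.7 kcal/mol. The class's own record, 477 steps computed alike: a median move of +2.1 kcal/mol, eight of ten from +1.7 kcal/mol to +2.7 kcal/mol: this step lies at the upper edge of that span. The barrier at M06-2X/def2-TZVP with the class's median added came within 0.6 kcal/mol of the barrier at ωB97M-V/def2-TZVP in eight of ten or more of these steps: allow for as much on a next step of the class. For this step the sum is 33.8 kcal/mol and the barrier at ωB97M-V/def2-TZVP 34.4 kcal/mol: 0.6 kcal/mol apart, within the allowance.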